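On seeing the two structures, the forecaster thought of a ring expansion. The reactant `[H]/N=[C:4]1/C[N:1](C)[CH:3]1[CH:7]=[C:6]=[O:9]` is a four-membered ring that holds N1, C3 and C4, and C3 carries a side chain of C7, C6 and O9. The product `[H]/N=[C:4]1/C[N:1](C)[CH:3]=[CH:7][C:6]1=[O:9]` is a six-membered ring. Between the two pictures C4-C3 breaks and C6-C4 forms, so C4 changes its partner across the three-carbon unit of C3, C7 and C6. In the drawings C3-C7 rises to a double bond and C6-C7 drops to a single bond. The four reacting atoms C3, C7, C6 and C4 make up a ring of four at the saddle point.

The forecaster reasoned that the nitrogen next to C3 would ease the stretching of the old ring bond by lending its lone pair. It reasoned that the imine on C4 could take up whatever negative charge gathers on that carbon. The forecaster pictured a polarised saddle point with the old bond already stretched, and it expected the new bond to be only partly made. It argued that the middle carbon of the side chain should accept an incoming carbon with ease once that carbon is in place. The forecaster held that C6 must swing over to reach C4, so the forming distance was expected to be the longer of the two. The forecaster thought that opening the small ring would make the stretching cheaper, and it thought that the product would lie well below the reactant. On the barrier the forecaster concluded that it should be neither small nor large. On the position the forecaster guessed a central transition state.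

Now the geometry of the saddle point. The calculation gives 2.47 Å for C6-C4 and 2.27 Å for C4-C3 at the transition state. For what follows, charges are IAO charges and bond orders are Wiberg bond orders in the IAO basis, at B3LYP-D3(BJ)/def2-SVP on the data set's geometries. For the two ring-changing bonds the calculation gives C4-C3 with a bond order of 0.39 at the transition state and C6-C4 with a bond order of 0.14. On how much of its change each has made: C4-C3 stands at 59% of its change in bond order, and C6-C4 stands at 14% of its change in bond order. The calculation also says that on average the two forming and breaking bonds stand at 37% of their change in bond order. Around them, the calculation gives N1-C3 with a bond order of 1.23 and C3-C7 with a bond order of 1.08. In the side chain it gives C6-C7 with a bond order of 1.60 and C6-O9 with a bond order of 1.99. The question of charge build-up can be put to three atoms: the calculation gives C4 with a charge of -0.02 e, C3 with a charge of -0.02 e and C6 with a charge of 0.42 e.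

Next comes the height of the saddle point. A word on the convention: barriers are counted from the reactant as the data set optimised it on its own; unless something else is named they are given in electronic energy, in the gas phase, at B3LYP-D3/TZVP. The energies are the RGD1 data set's own, at B3LYP-D3/TZVP; the set assigned the saddle point to this reaction with a trained classifier and reports no path followed from it at a DFT level; bond orders and charges are ours, at B3LYP-D3(BJ)/def2-SVP on the data set's geometries. The calculation gives a 42.6 kcal/mol barrier in electronic energy at B3LYP-D3/TZVP in the gas phase (above the reactant as the data set optimised it on its own). For the balance between the two sides it gives a reaction energy of -31.2 kcal/mol in electronic energy at B3LYP-D3/TZVP in the gas phase (between the molecules of the two sides, each as the data set optimised it on its own). For the way back it gives a reverse barrier of 73.9 kcal/mol in electronic energy at B3LYP-D3/TZVP in the gas phase (above the product as the data set optimised it on its own).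

That leaves the four guesses, one at a time. On the forming bond: the blind forecast of 2.35 Å for C6-C4 at the transition state came out 0.12 Å too short, which counts as a hit. On the breaking bond: the forecast of 2.15 Å for C4-C3 came out 0.12 Å too short, which counts as a hit. On the position of the saddle point: the blind forecast that the transition state would be central does not hold: this is an early transition state. On the barrier: the blind forecast of 26.0 kcal/mol for the barrier in electronic energy at B3LYP-D3/TZVP in the gas phase (above the reactant as the data set optimised it on its own) came out 16.6 kcal/mol too low.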